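In `C[C:1](=[O:2])[O:6][CH2:5][CH2:8]C(F)(F)C(F)(F)F` the acetyl carbon C1 carries the carbonyl oxygen O2 and the ester oxygen O6. O6 sits on the methylene carbon C5, and the neighbouring carbon C8 bears H8 and a pentafluoroethyl group. The step as drawn is `C[C:1](=[O:2])[O:6][CH2:5][CH2:8]C(F)(F)C(F)(F)F>>C[C:1]([OH:2])=[O:6].FC(F)(F)C(F)(F)[CH:8]=[CH2:5]`. As drawn, from left to right, this step is an ester pyrolysis (syn elimination of an acid from a carboxylic or carbonic ester). Three bonds form or break: H8-O2 forms, H8-C8 breaks and C5-O6 breaks. With them C8-C5 rises to a double bond, O6-C1 rises to a double bond and C1-O2 drops to a single bond. The products are acetic acid, `C[C:1](=[O:6])[OH:2]`, and the alkene `[CH2:5]=[CH:8]C(F)(F)C(F)(F)F`. At the transition state the reacting atoms C1, O2, H8, C8, C5 and O6 form a ring of six atoms.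

From these structures one would expect the hydrogen transfer and the carbon-oxygen cleavage to share a single transition state. The forecaster pictured that transition state as central, with H8 partly transferred and C5-O6 partly broken. It reasoned that H8-C8 would change first and that C5-O6 would lag. The forecaster argued that the pentafluoroethyl group would make H8 more acidic, which should favour the hydrogen transfer. That group should also destabilise positive character at C5 and C8. The forecaster judged the carbon-oxygen cleavage to be the more demanding part. It therefore expected a barrier somewhat above that of the same ester without the fluorinated group.

The path can now be followed from the reactant end toward the product end. Unless something else is named, an energy here is an electronic energy at B3LYP-D3(BJ)/def2-SVP in the gas phase, and a barrier is counted from the minimum at the reactant end of the path. Bond orders are Wiberg bond orders in the IAO basis. The atoms to look at are H8 and O6: 24% into the stretch of the path in which the bonds change, the electronic energy at B3LYP-D3(BJ)/def2-SVP in the gas phase stands at 30.9 kcal/mol above the minimum at the reactant end of the path; H8-O2 is 1.55 Å long (bond order 0.13), H8-C8 is 1.11 Å long (0.75), C5-O6 is 1.72 Å long (0.77). Where does the transition state lie? The transition state lies at 40% of the stretch of the path in which the bonds change. The blind forecast that the transition state would be central holds: the three forming and breaking bonds have made 55% of their change in bond order at the transition state, on average: by that measure (under 40% early, over 60% late) it is central; where it lies on the way, in per cent of the stretch, is another measure. How high is that point? The calculation arrives at a barrier of 47.5 kcal/mol in electronic energy above the minimum at the reactant end of the path at ωB97M-V/def2-TZVP//B3LYP-D3(BJ)/def2-SVP in the gas phase. The path itself has a barrier of 44.7 kcal/mol in electronic energy above the minimum at the reactant end of the path at B3LYP-D3(BJ)/def2-SVP in the gas phase. The blind forecast of 46.0 kcal/mol for the barrier in electronic energy above the minimum at the reactant end of the path at B3LYP-D3(BJ)/def2-SVP in the gas phase came out 1.3 kcal/mol too high, which counts as a hit. Do H8-C8 and C5-O6 change together or one after the other? The blind forecast that H8-C8 would change before C5-O6 along the path does not hold: along the path H8-C8 and C5-O6 change together. H8-C8 reaches half of its change at 37% of the stretch of the path in which the bonds change, and C5-O6 reaches half of its change at 41% of that stretch. Along the path H8-O2 and C5-O6 change together. Turning to the shape of the path, the blind forecast that the path would run in one stage holds: the path has a single stage. Attention now turns to O2 and C5: 73% into the stretch of the path in which the bonds change, the electronic energy at B3LYP-D3(BJ)/def2-SVP in the gas phase stands at 32.2 kcal/mol above the minimum at the reactant end of the path; H8-O2 is 0.98 Å long (bond order 0.75), H8-C8 is 1.84 Å long (0.07), C5-O6 is 2.14 Å long (0.13). The point at 73% of that stretch is not the path's end: its energy stands 15.8 kcal/mol above the minimum at the product end of the path. The calculation gives a 16.4 kcal/mol reaction energy in electronic energy between the minima at the two ends of the path at B3LYP-D3(BJ)/def2-SVP in the gas phase.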